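Look at the two molecules before anything else. The ring compound `O=[C:9]1C(O)(O)C[CH2:2]1` is a ring of four carbon atoms. C9 carries the carbonyl oxygen, and on one side it is joined to the methylene C2. On its other side stands the carbon that bears two hydroxyl groups. The partner is plain ethylene, `[CH2:6]=[CH2:5]`, two methylene ends and nothing on them. The product `O=[C:9]1C(O)(O)C[CH2:2][CH2:6][CH2:5]1` is a ring of six carbon atoms, so the two ethylene carbons end up between C9 and C2.

Which bonds must change for that? C5-C9 forms, C2-C6 forms, and C2-C9 breaks. In the drawn structures C5-C6 drops to a single bond. The reacting atoms C9, C2, C6 and C5 make up a ring of four atoms at the transition state.

What would you say with only the drawings in hand? A forecaster tried exactly that. The forecaster reasoned that pairing a single bond with a double bond in this manner should be electronically unfavourable, so that the barrier should be large. It reasoned that stretching the ring bond would leave C9 short of electrons, supported by the carbonyl oxygen, and that an unpolarised alkene could attack neither end until that bond had loosened. It therefore expected the ring bond at the carbonyl carbon to change before the alkene joined that carbon. The forecaster pictured a transition state lying midway. It also expected a second, separate phase on the descent, in which the remaining new bond would close.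

Now walk the path with me. Two conventions come with us: charges are IAO charges and bond orders are Wiberg bond orders in the IAO basis, and what follows is electronic energy at B3LYP-D3(BJ)/def2-SVP in the gas phase wherever nothing else is named, with each barrier counted from the complex of the two partners.

Where do the atoms stand at the start of the stretch? Watch the distance from ethylene to C9 and the ring bond beside it: 1% into the stretch of the path in which the bonds change, the electronic energy at B3LYP-D3(BJ)/def2-SVP in the gas phase stands at 21.4 kcal/mol above the complex of the two partners; C5-C9 is 2.28 Å long (bond order 0.12), C2-C6 is 2.72 Å long (0.01), C2-C9 is 1.56 Å long (0.94).

How high is the top? The saddle point gives a barrier of 50.4 kcal/mol in electronic energy above the complex of the two partners at B3LYP-D3(BJ)/def2-SVP in the gas phase. Beside it, on the same geometry, stands a barrier of 53.3 kcal/mol in electronic energy above the complex of the two partners at ωB97M-V/def2-TZVP//B3LYP-D3(BJ)/def2-SVP in the gas phase. On the height, then, the blind forecast of 48.0 kcal/mol for the barrier in electronic energy above the complex of the two partners at B3LYP-D3(BJ)/def2-SVP in the gas phase came out 2.4 kcal/mol too low.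

And where on the path does that top lie? The transition state comes at 48% of the stretch of the path in which the bonds change. The blind forecast that the transition state would be central holds: judged by how far the bond changes have come, the transition state is central.

Do the two new bonds come in one go or one by one? In the calculation, along the path C2-C6 lags behind C5-C9. For the ring bond against the new bond at the carbonyl carbon, the blind forecast that C2-C9 would change before C5-C9 along the path stays open: the calculation does not settle it.

What of the number of phases? The forecast that the path would run in two stages does not hold: the path has a single stage.

Finally, go to the far end of the stretch and look at the same three distances once again: 100% into the stretch of the path in which the bonds change, the electronic energy at B3LYP-D3(BJ)/def2-SVP in the gas phase stands at 9.8 kcal/mol below the complex of the two partners; C5-C9 is 1.49 Å long (bond order 0.98), C2-C6 is 1.94 Å long (0.91), C2-C9 is 2.34 Å long (0.04).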